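`CC(C)[N:7]=[N+:2]=[N-:8].CC[C:5](C)=[CH2:1]`

What is the barrier of this step, in which kind of energy is it quoted, and from which zero is it counted?

The ring in which the bonds change has five atoms, N7, N2 and N8 of the azide and C1 and C5 of the alkene, in the reaction `CC(C)[N:7]=[N+:2]=[N-:8].CC[C:5](C)=[CH2:1]>>CC[C@@:5]1(C)[N:8]=[N:2][N:7](C(C)C)[CH2:1]1`. As drawn, from left to right, this step is a 1,3-dipolar cycloaddition of an azide to an alkene. The substituted nitrogen N7, which carries the isopropyl group, meets the methylene end C1, and N8 meets C5, which carries a methyl and an ethyl group. Two new bonds therefore form, N7-C1 and N8-C5. C1-C5 drops to a single bond, and N7-N2 drops to a single bond.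

How high does the saddle point of this ring closure stand above the starting molecules? What happens to that figure from one kind of energy to the next? What becomes of it when the count starts at the complex of the two partners?

Throughout this answer, energies are given in electronic energy at ωB97M-V/def2-TZVP//B3LYP-D3(BJ)/def2-SVP in the gas phase and a barrier is counted from the separated molecules, unless something else is named. The bare electronic energy comes first, and there the step has a barrier of 21.8 kcal/mol at ωB97M-V/def2-TZVP//B3LYP-D3(BJ)/def2-SVP in the gas phase, in electronic energy, above the separated molecules. With zero-point energy included, the step has a barrier of 22.8 kcal/mol at ωB97M-V/def2-TZVP//B3LYP-D3(BJ)/def2-SVP in the gas phase, in electronic energy with zero-point energy, above the separated molecules.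

The enthalpy of activation is the heat content of the transition state minus that of the reactants, at constant pressure. For this step the calculation finds a barrier of 22.3 kcal/mol at ωB97M-V/def2-TZVP//B3LYP-D3(BJ)/def2-SVP in the gas phase, in enthalpy, above the separated molecules. Free energy is the next kind, and there the step has a barrier of 35.4 kcal/mol at ωB97M-V/def2-TZVP//B3LYP-D3(BJ)/def2-SVP in the gas phase, in free energy (harmonic, 1 atm), above the separated molecules. Treating the low modes after Grimme gives a barrier of 36.1 kcal/mol at ωB97M-V/def2-TZVP//B3LYP-D3(BJ)/def2-SVP in the gas phase, in free energy (low modes after Grimme, 1 atm), above the separated molecules. A change of standard state brings a barrier of 33.5 kcal/mol at ωB97M-V/def2-TZVP//B3LYP-D3(BJ)/def2-SVP in the gas phase, in free energy (harmonic, 1 M), above the separated molecules, and with the Grimme treatment a barrier of 34.2 kcal/mol at ωB97M-V/def2-TZVP//B3LYP-D3(BJ)/def2-SVP in the gas phase, in free energy (low modes after Grimme, 1 M), above the separated molecules.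

Every figure so far starts at the separated molecules. The count can also start from a second zero. The step then has a barrier of 24.5 kcal/mol at ωB97M-V/def2-TZVP//B3LYP-D3(BJ)/def2-SVP in the gas phase, in electronic energy, above the complex of the two partners. In enthalpy, the step has a barrier of 23.6 kcal/mol at ωB97M-V/def2-TZVP//B3LYP-D3(BJ)/def2-SVP in the gas phase, in enthalpy, above the complex of the two partners. In free energy, the step has a barrier of 28.4 kcal/mol at ωB97M-V/def2-TZVP//B3LYP-D3(BJ)/def2-SVP in the gas phase, in free energy (harmonic, 1 atm), above the complex of the two partners.

How far apart do the two zeros lie? Counted from the complex of the two partners the barrier in electronic energy at B3LYP-D3(BJ)/def2-SVP in the gas phase is 4.3 kcal/mol higher than counted from the separated molecules. One caution: in a basis of this size each partner borrows the other's basis functions once the two are close, which lowers the complex and the transition state by a few kcal/mol against the separated molecules (basis-set superposition).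

Where does the step lead? It ends at the five-membered ring `CC[C@:5]1(C)[CH2:1][N:7](C(C)C)[N:2]=[N:8]1`, in which N2 and N8 stay joined by a double bond. The step has a -27.9 kcal/mol reaction energy at ωB97M-V/def2-TZVP//B3LYP-D3(BJ)/def2-SVP in the gas phase, in electronic energy, between the minima at the two ends of the path. The path shows a -23.3 kcal/mol reaction energy at B3LYP-D3(BJ)/def2-SVP in the gas phase, in electronic energy, between the minima at the two ends of the path.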